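Which groups sit at the reacting atoms? In `[CH:1]#[N+:4][S-:6]`, C1 carries one hydrogen and N4 carries S6, with a formal positive charge on N4 and a formal negative charge on S6. In `CN(C)[C:5]#[N:2]`, C5 carries a dimethylamino group. The product drawn from these two is `CN(C)[c:5]1[s:6][n:4][cH:1][n:2]1`.

The step drawn here, read from left to right, is a 1,3-dipolar cycloaddition of a nitrile sulfide to a nitrile.

What is each molecule? The nitrile sulfide is a chain of C1, N4 and S6, with a triple bond between C1 and N4. The nitrile has its triple bond between C5 and N2. The product is a five-membered ring without formal charges, its members in the order S6, N4, C1, N2, C5.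

Which bonds are new? C1-N2 forms and S6-C5 forms, and these two bonds close the ring.

Which bonds are gone? None breaks as drawn: C1 stays bonded to N4 and N2 to C5, each pair with its triple bond gone.

By reaction energy is meant the difference between the separate, relaxed molecules of the two sides; the energies are electronic, in the gas phase; only the level of the energy changes: the geometries are those of B3LYP-D3(BJ)/def2-SVP.

At B3LYP-D3(BJ)/def2-SVP this step's reaction energy is -63.9 kcal/mol; at B3LYP-D3(BJ)/def2-TZVP it is -60.6 kcal/mol: a shift of +3.3 kcal/mol.

For this class (61 counted steps), the median shift is +3.3 kcal/mol and eight of ten fall between +2.6 kcal/mol and +4.0 kcal/mol; this step, one of those counted, lies inside that span.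

As to a further step of the class, add 3.3 kcal/mol to its reaction energy at B3LYP-D3(BJ)/def2-SVP to estimate the one at B3LYP-D3(BJ)/def2-TZVP; the margin is 0.7 kcal/mol (how far the span above reaches from its median); that margin is on the change of level alone.

On this step -63.9 kcal/mol plus 3.3 kcal/mol gives -60.6 kcal/mol, which is the value computed at B3LYP-D3(BJ)/def2-TZVP to the tenth.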